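I start with the drawn structures. I write the trifluoromethyl case out: `FC(F)(F)[C:5]([CH:4]=[C:1]=[O:9])=[O:10].C[C:6](c1cccc(Cl)c1)=[O:7]>>C[C@@:6]1(c2cccc(Cl)c2)[O:10][C:5](C(F)(F)F)=[CH:4][C:1](=[O:9])[O:7]1`. The chloro case is `Cl[C:5]([CH:4]=[C:1]=[O:9])=[O:10].C[C:6](c1cccc(Cl)c1)=[O:7]>>C[C@@:6]1(c2cccc(Cl)c2)[O:10][C:5](Cl)=[CH:4][C:1](=[O:9])[O:7]1`. C1 is the ketene carbon, double-bonded to O9 and to C4. C4 is joined to C5, and C5 carries the carbonyl oxygen O10 and the group that varies. The partner is the same in both members, a methyl aryl ketone with carbonyl carbon C6 and oxygen O7. Two bonds must form: O10-C6 and C1-O7. The product is drawn with a six-membered ring. The varied group sits on C5, and C5 gains neither of the new bonds. C5 is bonded to O10 and stands two bonds away from C1.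

Before any number, I take up what a forecaster reasoned from the structures alone. The forecaster reasoned that pulling electron density out of the ketene should make C1 a better acceptor and should lower the barrier. It thought that both groups would withdraw electrons inductively. It reasoned that chloro would also push a lone pair back into the carbonyl at C5. The forecaster expected trifluoromethyl to have no such back-donation and to be the harder sink. It expected the trifluoromethyl group to come near the methyl and aryl groups on C6 as O10-C6 starts to form, and that contact should cost something. The forecaster judged that this cost would stay behind the electronic activation. It expected the trifluoromethyl member to have the lower barrier; it also guessed a size for the gap.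

The level is ωB97M-V/def2-TZVP//B3LYP-D3(BJ)/def2-SVP in the gas phase and the energies are given in electronic energy, unless something else is named; a barrier is counted from the separated molecules. On the direction, the blind forecast that the trifluoromethyl member would have the lower barrier holds: the barrier in electronic energy above the separated molecules at ωB97M-V/def2-TZVP//B3LYP-D3(BJ)/def2-SVP in the gas phase for the trifluoromethyl member, 1.8 kcal/mol, is lower than that for the chloro member, 4.2 kcal/mol. The blind forecast of 1.5 kcal/mol for the gap by which the trifluoromethyl member would lie below the other, both barriers taken in electronic energy above the separated molecules at ωB97M-V/def2-TZVP//B3LYP-D3(BJ)/def2-SVP in the gas phase, came out 0.9 kcal/mol too small, which counts as a hit. Between the two members, the barrier in electronic energy above the separated molecules at ωB97M-V/def2-TZVP//B3LYP-D3(BJ)/def2-SVP in the gas phase of the trifluoromethyl member lies 2.4 kcal/mol below that of the chloro member.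

Now I look at each transition state. The bond orders are of Wiberg's kind, in the IAO basis, at B3LYP-D3(BJ)/def2-SVP. The group stands on C5, bonded to O10. The bond I ask about now is O10-C6. The share of its change in bond order that O10-C6 has made at the transition state of the chloro member, 13%, and that at the transition state of the trifluoromethyl member, 11%, are about the same. Then I turn to C1-O7. The share of its change in bond order that C1-O7 has made at the transition state of the chloro member, 48%, is larger than that at the transition state of the trifluoromethyl member, 32%. Inside each member I set the two new bonds side by side. At the transition state of the chloro member, O10-C6 is less advanced than C1-O7. At the transition state of the trifluoromethyl member, C1-O7 is further along than O10-C6. Now I take them as a pair. The mean share of their change in bond order that the two forming bonds have made at the transition state of the chloro member, 31%, is larger than that at the transition state of the trifluoromethyl member, 22%. How evenly do they change? The synchronicity at the transition state of the chloro member, 0.44, is smaller than that at the transition state of the trifluoromethyl member, 0.51. As for the position on the path, the transition state is early in both members.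

Where does the step end? The reaction energy in electronic energy between the separate, relaxed molecules of the two sides at ωB97M-V/def2-TZVP//B3LYP-D3(BJ)/def2-SVP in the gas phase for the trifluoromethyl member, -28.2 kcal/mol, is lower than that for the chloro member, -18.9 kcal/mol.

Does the progress of C1-O7 go along with the barrier in this pair?

In this pair the lower barrier in electronic energy above the separated molecules at ωB97M-V/def2-TZVP//B3LYP-D3(BJ)/def2-SVP in the gas phase goes with the smaller share of its change in bond order that C1-O7 has made at the transition state.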